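Student: What happens to the atoms when this nitrile oxide meets this carbonyl group, and how do I follow it along the path?

Tutor: Take it one bond at a time, starting from the reaction as drawn, `Br[C:1]#[N+:8][O-:7].CC[C:6](C(F)(F)F)=[O:2]>>CC[C@@:6]1(C(F)(F)F)[O:7][N:8]=[C:1](Br)[O:2]1`. Two bonds have to be made: C1-O2 and O7-C6. None has to break outright. The other changes lie in bonds that stay: C1-N8 is drawn triple on the left and double on the right, and O2-C6 drops to a single bond.

Now read the two molecules. In `Br[C:1]#[N+:8][O-:7]` the bromine sits on C1, C1 is joined to N8 by the triple bond, and N8 carries O7; N8 bears the positive formal charge and O7 the negative one. In `CC[C:6](C(F)(F)F)=[O:2]` C6 carries an ethyl group and the trifluoromethyl group and is double-bonded to O2. The reacting ends are C1 and O7 in one molecule, O2 and C6 in the other. Join C1 to O2 and O7 to C6, and a ring closes: in `CC[C@@:6]1(C(F)(F)F)[O:7][N:8]=[C:1](Br)[O:2]1` the five ring atoms are C6, O7, N8, C1 and O2, with the bromine still on C1 and the ethyl and trifluoromethyl groups on C6.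

The step drawn here, read from left to right, is a 1,3-dipolar cycloaddition of a nitrile oxide to a carbonyl group.

Two conventions come in here, and then we can walk the path. Unless something else is named, an energy here is an electronic energy at B3LYP-D3(BJ)/def2-SVP in the gas phase and a barrier is counted from the complex of the two partners. By bond order is meant the Wiberg bond order in the IAO basis.

Where does the transition state lie? The transition state comes at 39% of the stretch of the path in which the bonds change. Look at the atoms C1 and O2, and at O7 and C6, at that place. At 39% of the stretch of the path in which the bonds change, the electronic energy at B3LYP-D3(BJ)/def2-SVP in the gas phase is 13.9 kcal/mol above the complex of the two partners, with C1-O2 at 2.00 Å (bond order 0.28), O7-C6 at 2.09 Å (0.30).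

How high is the barrier? The calculation gives a barrier of 13.9 kcal/mol at B3LYP-D3(BJ)/def2-SVP in the gas phase, in electronic energy, above the complex of the two partners. Beside it stands a barrier of 14.6 kcal/mol at ωB97M-V/def2-TZVP//B3LYP-D3(BJ)/def2-SVP in the gas phase, in electronic energy, above the complex of the two partners.

How far have the two forming bonds come at the transition state? The two forming bonds have made 28% of their change in bond order at the transition state, on average: by that measure (under 40% early, over 60% late) it is early; where it lies on the way, in per cent of the stretch, is another measure. Along the path the bonds change in one stage.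

Then look again at C1-O2 and O7-C6. At 73% of the stretch of the path in which the bonds change, the electronic energy at B3LYP-D3(BJ)/def2-SVP in the gas phase is 2.2 kcal/mol below the complex of the two partners, with C1-O2 at 1.62 Å (bond order 0.77), O7-C6 at 1.79 Å (0.65). The path goes on beyond the point at 73% of that stretch: the energy there is still 28.5 kcal/mol above the minimum at the product end of the path. The step has a reaction energy of -30.7 kcal/mol at B3LYP-D3(BJ)/def2-SVP in the gas phase, in electronic energy, between the minima at the two ends of the path. On the same geometries the more reliable ωB97M-V/def2-TZVP gives this step a reaction energy of -40.3 kcal/mol.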